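The bonds to make and to break carry their atom labels in the drawing: `C[C:9](C)=[O+:5][O-:7].CCCC1([SH:2])CC1>>CCCC1([S:2][C:9](C)(C)[O:5][OH:7])CC1`. The step drawn here, read from left to right, is an addition of the S-H bond of a single thiol molecule across a carbonyl oxide, computed in the gas phase.

One molecule on the left side is the carbonyl oxide: C9 bears two methyl groups and is double-bonded to O5, O5 carries the formal positive charge, and O7, singly bonded to O5, carries the formal negative charge. The other is the thiol: S2 bears H2 and stands on a carbon of a three-membered ring, and that ring carbon also carries a straight propyl chain. The right side holds one molecule, a hydroperoxide that is also a thioether. Its sulfur, S2, links the ring carbon to C9, and its oxygen chain runs from C9 through O5 to O7, which ends the chain with the former H2. Two bonds form: C9-S2 joins the sulfur of the thiol to the central carbon of the carbonyl oxide, and O7-H2 caps the terminal oxygen. One bond breaks: S2-H2 is lost from the thiol, and the hydrogen in the new O7-H2 bond is that same H2. C9-O5 drops to a single bond. The formal charges on O5 and O7 are gone on the right side, and C9 there holds four single bonds.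

Everything here is at B3LYP-D3(BJ)/def2-SVP in the gas phase, the geometries and harmonic frequencies too; each reaction energy is the difference between the separate, relaxed molecules of the two sides: what the product side has, less what the reactant side has; in this class two molecules become one; free energies are for ideal gases at 298.15 K, each species at 1 atm; the entropy term of a correction is minus that temperature times the change of entropy, so a loss of entropy gives it a plus sign. A correction of +18.3 kcal/mol leads from this step's reaction energy of -42.0 kcal/mol in electronic energy to -23.7 kcal/mol in free energy. The entropy term, taken alone, is +14.3 kcal/mol: joining two molecules into one turns translation and rotation into vibration; zero-point energy and thermal enthalpy make up the other +4.0 kcal/mol of the correction. Leaving the class aside and counting all 30,148 computed steps in which two molecules become one, none larger than 28 non-hydrogen atoms, the corrections have +18.1 kcal/mol as their median, and four in five of them lie from +16.0 kcal/mol to +19.8 kcal/mol; so the rule by the count of molecules reads, for a step of no known class: its electronic reaction energy plus 18.1 kcal/mol, with 2.1 kcal/mol as the margin. The margin is too narrow for some kinds of joining, though, whose correction is only about 15 kcal/mol. Counting this class alone, 92 steps give a median correction of +17.8 kcal/mol, four in five between +17.0 kcal/mol and +19.1 kcal/mol; this step lies inside that range. On a further step of the class the estimate of the reaction energy in free energy is its electronic reaction energy plus 17.8 kcal/mol, with a margin of 1.3 kcal/mol, that range's farthest reach from its median, which covers at least four in five of the counted steps; neither margin says how accurate a reaction energy is at this level: each measures the spread of the correction. This step by the count of molecules: -23.9 kcal/mol, against -23.7 kcal/mol from the calculation, a gap of 0.2 kcal/mol, inside the count's margin of 2.1 kcal/mol. By the class's median, -42.0 kcal/mol plus 17.8 kcal/mol, the estimate for this step is -24.2 kcal/mol: a gap of 0.5 kcal/mol to the computed -23.7 kcal/mol, inside the class's margin of 1.3 kcal/mol; of the two the rule by the count of molecules lands nearer.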